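Let us begin with what the forecaster has on the board and what it lacks. It has the two drawn molecules, the product, the list of bonds that change, and the level and medium that will be used. It has no energy, no distance and no bond order from any calculation.

The reaction as drawn is `Cl[C:7]#[N+:4][O-:1].O=C[C:6](Cl)=[CH2:8]>>O=C[C@:6]1(Cl)[O:1][N:4]=[C:7](Cl)[CH2:8]1`. To fix the names, partner A is `[O-:1][N+:4]#[C:7]Cl`, which bears O1, N4 and C7, and partner B is `[CH2:8]=[C:6](Cl)C=O`, which bears C6 and C8. In the product a five-membered ring holds O1, N4, C7, C8 and C6. C6 carries a chlorine and the formyl group, C7 carries the other chlorine, and C8 is a methylene carbon. C7-C8 forms and O1-C6 forms. The reacting atoms make a ring of five at the saddle point, and the path we follow is the one with the formyl group s-cis to the reacting double bond beside it.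

Now the forecast, retold briefly. The forecaster reasoned that the three atoms of one molecule and the two alkene carbons of the other would close the ring in a single pass. It thought that the methylene end would reach for the carbon end of the three-atom unit, and that the oxygen would settle on the carbon with the chlorine and the formyl group. The forecaster argued that the oxygen is the weaker-binding end and that its target carbon is the more substituted one, so the carbon-oxygen contact should be the longer of the two at the saddle point. On the energy, the forecaster judged that the chlorine and the formyl group would bring the frontier orbitals down and keep the electronic cost small. It reasoned that building a quaternary carbon and giving up translational and rotational freedom would push the free-energy cost up again. The forecaster thought that trading a pi bond and a triple bond for two sigma bonds would release a great deal of energy, so the saddle point should look like the reactants, with the forming bonds still long.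

We turn to the optimised geometry and take the carbon-carbon contact to start. The saddle point shows C7-C8 measuring 2.21 Å at the transition state, against C7-C8 measuring 1.50 Å at the product end of the path. The blind forecast of 2.18 Å for C7-C8 at the transition state is 0.03 Å shorter than the calculated value and counts as a hit. For the carbon-oxygen contact the same structure has O1-C6 measuring 2.57 Å, and the ring ends with O1-C6 measuring 1.41 Å at the product end of the path. On this second distance, the blind forecast of 2.45 Å for O1-C6 at the transition state is 0.12 Å shorter than the calculated value and counts as a hit.

How far have the bonds come at that point? A convention is needed here: bond orders are Wiberg bond orders in the IAO basis and charges are IAO charges, at B3LYP-D3(BJ)/def2-SVP. By that count, C7-C8 has made 27% of its change in bond order at the transition state, and O1-C6 has made 12% of its change in bond order. Inside the two molecules we find C7-N4 with a bond order of 2.06 and C8-C6 with a bond order of 1.61. In the calculation, on average the two forming bonds stand at 19% of their change in bond order. Where the saddle point sits on the path is then the question, and the blind forecast that the transition state would be early holds: the saddle point is early.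

What does it cost each molecule to reach this geometry? Before any energy goes on the board we write down the convention: the level is ωB97X-D/def2-TZVP//B3LYP-D3(BJ)/def2-SVP in the gas phase and the energies are given in free energy (harmonic, 1 M), unless something else is named; a barrier is counted from the complex of the two partners. On the bending of the two molecules, the electronic distortion energy of partner B at B3LYP-D3(BJ)/def2-SVP in the gas phase, 2.5 kcal/mol, is smaller than that of partner A, 10.2 kcal/mol. For the far end of the path the computed value is a -44.6 kcal/mol reaction energy in free energy (harmonic, 1 M) between the minima at the two ends of the path at ωB97X-D/def2-TZVP//B3LYP-D3(BJ)/def2-SVP in the gas phase.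

That leaves the height of the climb. Across the methods, with the saddle point and the minima on both sides kept as optimised at B3LYP-D3(BJ)/def2-SVP, the barrier in free energy (harmonic, 1 M) above the complex of the two partners in the gas phase comes to 10.3 kcal/mol at B3LYP-D3(BJ)/def2-SVP, 10.2 kcal/mol at B3LYP/6-31G(d), 14.4 kcal/mol at M06-2X/6-31G(d), 17.1 kcal/mol at M06-2X/def2-TZVP and 15.0 kcal/mol at ωB97X-D/def2-TZVP. Concerning that last value, the blind forecast of 24.0 kcal/mol for the barrier in free energy (harmonic, 1 M) above the complex of the two partners at ωB97X-D/def2-TZVP//B3LYP-D3(BJ)/def2-SVP in the gas phase lies 9.0 kcal/mol over the calculated value.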